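The first thought on seeing `[CH2:2]=[NH+:8][CH2-:1].CC(=O)N[CH:7]=[CH2:3]>>CC(=O)N[C@@H:7]1[CH2:1][NH:8][CH2:2][CH2:3]1` would be that the bare dipole on the left should be very reactive with no stabilizing group on it. As drawn, from left to right, this step is a 1,3-dipolar cycloaddition of an azomethine ylide to an alkene. Partner A is `[CH2:2]=[NH+:8][CH2-:1]`, which bears C1, C2 and N8, and partner B is `[CH2:3]=[CH:7]NC(C)=O`, which bears C3 and C7.

Reading the drawing as any synthetic chemist would, N8 carries the positive charge and C1 the negative one, while C2 is double-bonded to N8. In the other molecule, C3 is the end methylene of the alkene, and C7 bears the acetamido nitrogen. Two bonds form, C1-C7 and C2-C3. C2-N8 and C3-C7 each drop to a single bond. The new ring holds five atoms, namely C1, N8, C2, C3 and C7, and the acetamido group stays on C7 as a substituent.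

The forecaster reasoned that the acetamido nitrogen should feed its lone pair into the alkene. That push would raise the alkene's orbitals and make its pairing with an electron-rich ylide less favourable than an acceptor-substituted alkene would. The forecaster concluded that the barrier should stand above that of a perfectly matched pair. The same nitrogen was thought to push density onto C3. That should leave C3 the nucleophilic end and C7 the end better able to take up a nucleophilic ylide carbon. The forecaster inferred that C1-C7 should be further along at the transition state and be the shorter forming bond. C2-C3 would join two electron-rich carbons and should trail it. With both new bonds expected to be long next to their final single-bond lengths, the transition state should lie early on the path.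

From here on the word belongs to the calculation. The path runs in one stage, and its saddle point has a single imaginary frequency of 339i cm-1. One of the forming bonds comes out as C2-C3 at 2.34 Å at the transition state. The forecast of 2.42 Å for C2-C3 turned out 0.08 Å too long, which counts as a hit. For the other forming bond, the optimised structure has C1-C7 at 2.57 Å. The forecast of 2.22 Å for C1-C7 turned out 0.35 Å too short. Side by side, C1-C7 at the transition state, 2.57 Å, is longer than C2-C3, 2.34 Å. For scale, the ring ends up with C2-C3 at 1.56 Å at the product end of the path and C1-C7 at 1.55 Å.

Distances are only part of what a chemist wants from a saddle point, so the bonding comes next. The bond orders are of Wiberg's kind, in the IAO basis and the charges are IAO charges, at B3LYP-D3(BJ)/def2-SVP. The new links show a bond order of 0.31 for C2-C3 at the transition state and a bond order of 0.24 for C1-C7. Among the bonds the partners brought along, the structure shows a bond order of 1.59 for C3-C7 and a bond order of 1.33 for C2-N8. C2-C3 stands at 28% of its change in bond order, and C1-C7 stands at 22% of its change in bond order. The forecast that C1-C7 would be further along and be the shorter forming bond does not hold. The two forming bonds have made 25% of their change in bond order on average. As to where the saddle point lies on the path, the blind forecast that the transition state would be early holds: the transition state is early. Turning to the charge on each partner, partner A has given up 0.10 e of charge at the transition state, and partner B has taken up 0.10 e of charge at the transition state.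

Now the energy, the part that decides what a flask of this pair is worth thinking about. Unless something else is named, barriers are counted from the complex of the two partners and given in electronic energy with zero-point energy, in the gas phase, at ωB97M-V/def2-TZVP//B3LYP-D3(BJ)/def2-SVP. The path computed for this step runs through the exo saddle point. Preparing the first molecule for the saddle point costs 6.8 kcal/mol of electronic energy to distort partner A into its transition-state shape at B3LYP-D3(BJ)/def2-SVP in the gas phase. The alkene partner needs 5.5 kcal/mol of electronic energy to distort partner B into its transition-state shape at B3LYP-D3(BJ)/def2-SVP in the gas phase. The two prepared partners then meet with an electronic interaction energy of -12.4 kcal/mol between the two distorted partners at the transition state at B3LYP-D3(BJ)/def2-SVP in the gas phase. The whole step ends with a reaction energy that comes to -59.4 kcal/mol between the minima at the two ends of the path, in electronic energy with zero-point energy at ωB97M-V/def2-TZVP//B3LYP-D3(BJ)/def2-SVP in the gas phase. For the climb itself, the calculation gives a barrier of 6.5 kcal/mol above the complex of the two partners, in electronic energy with zero-point energy at ωB97M-V/def2-TZVP//B3LYP-D3(BJ)/def2-SVP in the gas phase. The blind forecast of 11.0 kcal/mol for the barrier in electronic energy with zero-point energy above the complex of the two partners at ωB97M-V/def2-TZVP//B3LYP-D3(BJ)/def2-SVP in the gas phase turned out 4.5 kcal/mol too high.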